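`C[C:3]#[N+:2][CH2-:1].C[C:5]#[C:8]Cc1ccccc1`

Two bonds have to be made, C3-C8 and C1-C5, and none has to be broken outright in `C[C:3]#[N+:2][CH2-:1].C[C:5]#[C:8]Cc1ccccc1>>C[C:3]1=[N:2][CH2:1][C:5](C)=[C:8]1Cc1ccccc1`. As drawn, from left to right, this step is a 1,3-dipolar cycloaddition of a nitrile ylide to an alkyne. The nitrile ylide is a chain of three atoms: C1 is a methylene end carrying the formal negative charge, N2 in the middle carries the formal positive charge, and C3 is tied to N2 by a triple bond and bears a methyl group. The alkyne has its triple bond between C5 and C8, and its two ends differ: C5 bears a methyl group, while C8 bears a benzyl group, a methylene linked to a phenyl ring. As drawn, the methylene end C1 goes onto the methyl-bearing C5, and C3 goes onto the benzyl-bearing C8. The product has a new five-membered ring made of C1, N2, C3, C8 and C5. In that ring C8-C5 is a double bond, the ylide's carbon-nitrogen triple bond is a double bond as well, and the formal charges are gone. Electronic energies in the gas phase, barriers from the separated molecules; both levels on geometries from B3LYP-D3(BJ)/def2-SVP. -0.6 kcal/mol: by so much this step's barrier moves from M06-2X/def2-TZVP, 9.0 kcal/mol, to ωB97M-V/def2-TZVP, 8.4 kcal/mol. In its class, 143 steps computed alike, the same change comes to -0.4 kcal/mol in the median and to between -0.7 kcal/mol and 0.0 kcal/mol in eight of ten: this step lies inside that span. In the median the class hardly moves, by -0.4 kcal/mol: what matters is the allowance; the barrier at ωB97M-V/def2-TZVP of a next step computed alike is estimated by its barrier at M06-2X/def2-TZVP with the class's median added, give or take 0.4 kcal/mol: of the steps counted, eight of ten or more bear that out. Left as it stands, this step's 9.0 kcal/mol at M06-2X/def2-TZVP lies 0.6 kcal/mol from its barrier at ωB97M-V/def2-TZVP; once the median is added the distance is 0.2 kcal/mol (the sum: 8.6 kcal/mol): within the allowance. The 143 steps counted include this step.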